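Start with the drawing, `CCO[C@H:1]1[O:4][CH:7]=[C:2]1C>>CCO/[CH:1]=[C:2](\C)[CH:7]=[O:4]`, and read off which groups sit on the atoms that react. The step drawn here, read from left to right, is a four-electron ring opening of a 2H-oxete. What do you see at C1? An ethoxy group and one hydrogen, and beside them two ring neighbours, O4 and C2. That makes C1 a stereocentre, the only one in the molecule as drawn, and it puts two oxygens on one carbon: the ethoxy oxygen and O4. Now look next door. C2 carries a methyl group and no hydrogen. C7 carries one hydrogen, and O4 carries no substituent at all, being bonded to C1 and C7 alone.

How is the reactant built, then? It is a four-membered ring of three carbons and one oxygen, with one double bond in it, and that double bond joins C7 to C2.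

Which bonds change? Take the ring bonds one at a time. O4-C1 breaks, so the ring is open and O4 stays attached through C7 alone. C2-C1 rises to a double bond. C7-C2 drops to a single bond. O4-C7 rises to a double bond. Does any bond form between two atoms that were unbonded in the reactant? None does: all the changes lie in bonds the ring already has.

And what is new in the product? It is an open chain with an aldehyde group, where O4 is the carbonyl oxygen, and with the ethoxy group now on a carbon of an alkene. The stereocentre is gone, and in its place the drawing fixes the alkene geometry, with the ethoxy and methyl groups on the same side.

B3LYP-D3(BJ)/def2-SVP, gas phase, for energies, geometries and harmonic frequencies alike; in this class one molecule passes through the saddle point, and both barriers count from the reactant at its lowest located minimum. The energy that vibrations keep at absolute zero, the zero-point energy, differs between starting point and saddle point: that difference is added. In electronic energy 12.0 kcal/mol, with zero-point energy 10.9 kcal/mol: this reaction's correction comes to -1.1 kcal/mol. Over 212 counted reactions of the class: a median of -1.8 kcal/mol, -2.0 kcal/mol to -1.3 kcal/mol for four in five. Among these reactions a correction of -1.8 kcal/mol brought the electronic barrier to the one with zero-point energy, within a margin of 0.5 kcal/mol, in at least four cases in five. For this reaction the median correction gives 10.2 kcal/mol, the computed barrier 10.9 kcal/mol: a gap of 0.7 kcal/mol, outside the margin.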